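`C[Si](C)(C)[C:1]#[N+:8][O-:4].C[C:2]#[C:5]Br>>C[Si](C)(C)[c:1]1[n:8][o:4][c:2](C)[c:5]1Br`

`Clc1cccc([C:1]#[N+:8][O-:4])c1.C[C:2]#[C:5]Br>>C[c:2]1[o:4][n:8][c:1](-c2cccc(Cl)c2)[c:5]1Br`

As drawn, from left to right, either reaction is a 1,3-dipolar cycloaddition of a nitrile oxide to an alkyne.

The single change between the two structures is the group on C1: a trimethylsilyl group, bonded through silicon, in the trimethylsilyl member, and a 3-chlorophenyl group, bonded through a ring carbon, in the 3-chlorophenyl member. In both nitrile oxides, C1 is triple-bonded to the formally positive N8, which carries the formally negative O4. The alkyne is the same molecule in both members: a triple bond joins C2 and C5, C2 carries a methyl group, and C5 carries bromine. Two bonds form in each reaction: C1-C5 and O4-C2. No bond breaks as drawn. The C1-N8 triple bond drops to a double bond, and the C5-C2 triple bond drops to a double bond. The varied group sits directly on C1, one of the atoms that gains a new bond. In the 3-chlorophenyl member, the chlorine stands on the aryl ring, meta to the carbon bonded to C1. Each product is an isoxazole, a five-membered ring running O4, N8, C1, C5, C2, with the varied group on C1, bromine on C5 and methyl on C2.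

A gap is called only where it is larger than 1.0 kcal/mol; the kind of energy and the medium stay the same throughout: electronic energy, in the gas phase; both members' barriers are counted from the separated molecules; no structure is optimised anew for either level: the geometries are those of B3LYP-D3(BJ)/def2-SVP. At B3LYP/def2-SVP the calculation gives 23.9 kcal/mol for the trimethylsilyl member and 19.5 kcal/mol for the 3-chlorophenyl member; the 3-chlorophenyl member's is the lower by 4.4 kcal/mol. At B3LYP-D3(BJ)/def2-SVP one finds a barrier of 15.4 kcal/mol for the trimethylsilyl member and of 11.6 kcal/mol for the 3-chlorophenyl member; the gap is 3.8 kcal/mol, and the lower barrier is the 3-chlorophenyl member's. The trimethylsilyl member's barrier moves by -8.5 kcal/mol from B3LYP/def2-SVP to B3LYP-D3(BJ)/def2-SVP, the 3-chlorophenyl member's by -7.9 kcal/mol; the gap, the 3-chlorophenyl member's barrier less the trimethylsilyl member's, goes from -4.4 kcal/mol to -3.8 kcal/mol: a move of 0.6 kcal/mol. With 182 pairs of 139 reactions of this class counted, the same change of level moves a barrier by 6.2 kcal/mol in the median and a pair's gap by 0.5 kcal/mol, sizes without sign; eight of ten gaps move by 1.0 kcal/mol or less; 102 of the pairs have a gap that is called at B3LYP/def2-SVP: at B3LYP-D3(BJ)/def2-SVP the order is kept in 87 of these, turned round in none and too close to call in 15; this pair is among those counted. As for a further pair of this class, carry the gap over from B3LYP/def2-SVP to B3LYP-D3(BJ)/def2-SVP unchanged and allow 1.0 kcal/mol, which covers eight cases of ten; the barriers themselves move at least twice as far: 6.2 kcal/mol in the median against 0.5 kcal/mol; the 1.0 kcal/mol comes from the spread of the gaps' moves and says nothing of the error of either level. This pair's gap moves by 0.6 kcal/mol, within the allowance of 1.0 kcal/mol; the 3-chlorophenyl member has the lower barrier at B3LYP/def2-SVP and at B3LYP-D3(BJ)/def2-SVP alike: the order holds.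

How often such an estimate holds was counted on some computed cases of the class; for further cases it may hold less often.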